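Look at the reaction as drawn, and start with the groups on and next to the reacting atoms: `CC[C:7]([CH:8]=[CH2:5])=[CH2:2].O=C[CH:4]=[CH2:1]>>CC[C:7]1=[CH:8][CH2:5][CH2:1][C@@H:4](C=O)[CH2:2]1`. The step drawn here, read from left to right, is a Diels-Alder reaction.

What do you see on the left? One molecule, `[CH2:5]=[CH:8][C:7](=[CH2:2])CC`, is a diene whose chain of four carbons runs C2, C7, C8, C5. C2 and C5 are its methylene ends, and C8 carries one hydrogen. C7 is the substituted carbon of the chain: it bears an ethyl group and stands right next to the end C2. The other molecule, `[CH2:1]=[CH:4]C=O`, has one carbon-carbon double bond, C1-C4. C1 is a methylene end, and C4 carries one hydrogen and a formyl group, the aldehyde attached directly to that carbon.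

Which bonds change? Two bonds form: C5-C1 and C2-C4. Read the pairing with care: C2, the end beside the ethyl-bearing carbon, joins C4, the carbon with the formyl group, and the end C5 joins the methylene end C1. No bond breaks. C7-C2 drops to a single bond, C5-C8 drops to a single bond, and C1-C4 drops to a single bond, while C8-C7 rises to a double bond.

What is the shape at the saddle point? There the reacting atoms form a ring of six atoms, and the transition state is endo, with the formyl group's carbonyl s-cis to the C1-C4 double bond.

And what is new in the product, `CC[C:7]1=[CH:8][CH2:5][CH2:1][C@@H:4](C=O)[CH2:2]1`? It has a ring of six carbons holding one double bond; the ethyl group stays on C7, and C4 is now a stereocentre bearing the formyl group.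

Counted from the separated molecules: electronic energies, gas phase, geometries from B3LYP-D3(BJ)/def2-SVP throughout. From B3LYP/def2-SVP to B3LYP-D3(BJ)/def2-SVP this step's barrier goes from 17.5 kcal/mol to 8.4 kcal/mol: by -9.1 kcal/mol. The class's own record, 3,831 steps computed alike: a median move of -10.5 kcal/mol, eight of ten from -12.3 kcal/mol to -9.0 kcal/mol: this step lies inside that span. For a next step of this class computed alike: add the class's median to the barrier at B3LYP/def2-SVP and allow for 1.8 kcal/mol: so near the sum came to the barrier at B3LYP-D3(BJ)/def2-SVP in eight of ten or more of these steps. Tried on this step: 7.0 kcal/mol expected, 8.4 kcal/mol found at B3LYP-D3(BJ)/def2-SVP: off by 1.4 kcal/mol, inside the allowance.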